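`COC(OC)[C:1](=[S:7])[O:6][c:5]1ccccc1`

The bonds to be made and broken are C5-S7 and C5-O6, in the reaction as drawn: `COC(OC)[C:1](=[S:7])[O:6][c:5]1ccccc1>>COC(OC)[C:1]([S:7][c:5]1ccccc1)=[O:6]`. As drawn, from left to right, this step is a 1,3 shift of an aryl group from oxygen to sulfur in O-aryl thiono compounds. On the reactant side, `COC(OC)[C:1](=[S:7])[O:6][c:5]1ccccc1` is a thiono ester: C1 carries a double bond to S7 and a single bond to O6, and O6 is joined to C5, a carbon of a phenyl ring. On the product side, `COC(OC)[C:1](=[O:6])[S:7][c:5]1ccccc1` is a thiol ester: C1 carries a double bond to O6 and a single bond to S7, and S7 is joined to C5 of the phenyl ring. The new bond is C5-S7, and C5-O6 is lost. O6-C1 rises to a double bond, and C1-S7 drops to a single bond. C5 is the ring carbon that bears the heteroatom, and its two ring neighbours each carry a hydrogen; the phenyl ring has no substituent apart from that heteroatom. The third substituent at C1 is a dimethoxymethyl group: one carbon that bears a hydrogen and two methoxy groups. One set of geometries, optimised at B3LYP-D3(BJ)/def2-SVP, serves both levels; each reaction energy is taken between the reactant and the product, each at its lowest located minimum; the energies are electronic, in the gas phase. This step's reaction energy is -12.6 kcal/mol at B3LYP-D3(BJ)/def2-SVP and -13.7 kcal/mol at ωB97M-V/def2-TZVP: a shift of -1.1 kcal/mol. In this class, with 253 steps counted, the shift has its median at -1.4 kcal/mol; -1.9 kcal/mol to -1.0 kcal/mol holds eight of ten; this step is among those counted and lies inside that span. For a further step of this class, take 1.4 kcal/mol off the value at B3LYP-D3(BJ)/def2-SVP, and the result estimates that step's reaction energy at ωB97M-V/def2-TZVP; 0.5 kcal/mol is the margin (how far that span reaches from its median); what the margin covers is the shift's spread among the counted steps, not the error of either level. Applied to this step, the rule turns -12.6 kcal/mol into -14.0 kcal/mol (less 1.4 kcal/mol), where ωB97M-V/def2-TZVP gives -13.7 kcal/mol; the difference, 0.3 kcal/mol, is inside the margin; the rule aside, 1.1 kcal/mol separates the value at B3LYP-D3(BJ)/def2-SVP from the value at ωB97M-V/def2-TZVP.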